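A: Two bonds change in `[N:8](C)(CC(=O)Nc1cc(ccc1O)O)C1CCCCC1.[CH3:2][Br:3]>>c1c(cc(c(O)c1)NC(=O)C[N+:8](C1CCCCC1)(C)[CH3:2])O.[Br-:3]`: N8-C2 forms and C2-Br3 breaks. The step is an SN2 attack on an alkyl halide by a tertiary amine.

B: What is bonded to what on each side?

A: In the substrate N8 carries a methyl group, a cyclohexyl ring and the methylene group of the amide arm. C2 is the carbon of the bromomethane and holds Br3. In the product N8 bears four carbon groups and a formal positive charge, and Br3 stands alone as bromide with a formal negative charge.

B: Then what is open? How high is the saddle point between the two sides? Is that one number or several? Which kind of energy does it belong to, and from where is it counted?

A: Let me fix the convention: counting starts at the separate molecules, in gas-phase electronic energy, if nothing else is said. The neural network potential OrbMol v2 yielded the energies and geometries. The saddle point of this step has a barrier of 25.3 kcal/mol, in electronic energy, above the separate molecules. A single starting conformer underlies the barrier.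

B: That is bare electronic energy. Where does the saddle point stand in free energy?

A: Here the low modes are treated after Grimme: each vibration's entropy lies between that of a harmonic oscillator and that of a free rotor, the softer the vibration the closer to the rotor, while zero-point energy and enthalpy stay harmonic. The same saddle point then shows a barrier of 39.2 kcal/mol, in free energy (298 K, 1 atm, Grimme's treatment of low modes), above the separated molecules. Free energy in place of electronic energy raises the barrier from the separate molecules by 13.9 kcal/mol.

B: Is there another place to count from? Do the two partners have a minimum of their own as a pair?

A: They do, and the calculation finds a barrier of 30.4 kcal/mol, in electronic energy, above the complex of the two partners. From the partners' complex the electronic barrier is 5.1 kcal/mol higher than from the separate molecules.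

B: And the free energy for that pair?

A: Next comes a barrier of 33.7 kcal/mol, in free energy, above the partners' complex. The potential was built to copy ωB97M-V with def2-TZVPD.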